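Student: In `COC[CH2:5][C:7](=[O:3])[N-:4][O:8][C:1](C)=O>>COC[CH2:5][N:4]=[C:7]=[O:3].C[C:1](=O)[O-:8]`, which bonds change, and how much does the change cost?

Tutor: Start with the bonds that have to be made and broken. C5-N4 forms, C5-C7 breaks and N4-O8 breaks, and C7-N4 rises to a double bond.

As drawn, from left to right, this step is a Lossen rearrangement of an O-acyl hydroxamate anion to an isocyanate and a carboxylate ion.

Now look at what sits on those atoms. N4 bears the formal negative charge and stands between the carbonyl carbon C7 and O8. O8 carries the acetyl group, whose carbonyl carbon is C1, and that group departs with O8 as the carboxylate ion on the right of the arrow. C5 is a methylene carbon bearing a methoxymethyl group, and it moves from C7 to N4 with that group attached.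

The open questions are plain. Does O8 depart while C5 is still bound to C7? Does C5 reach N4 in the same motion, or is there an intermediate on the way? Where does the saddle point lie between the two ends?

The anion starts out with a C5-C7 distance of 1.53 Å at the reactant end of the path and an N4-O8 distance of 1.46 Å. The saddle point, which has a single imaginary frequency of 524i cm-1, shows lengths of 2.05 Å for C5-N4 and 1.74 Å for C5-C7 and 2.21 Å for N4-O8 at the transition state. The path has a single stage.

To compare the bonds, one convention is needed: by bond order is meant the Wiberg bond order in the IAO basis, by charge the IAO charge, at B3LYP-D3(BJ)/ma-def2-SVP (with p functions on hydrogen). N4-O8 has covered 76% of the way to its product bond order at the transition state, while C5-N4 has covered 31% of the way to its product bond order. C5-C7 has covered 43% of the way to its product bond order. The bond order of C5-C7 at the transition state, 0.55, is larger than that of N4-O8, 0.22. As for the sequence, along the path C5-N4 lags behind N4-O8, and along the path N4-O8 changes before C5-C7. The three forming and breaking bonds have made 50% of their change in bond order on average at the transition state, and the transition state is central.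

Which atom takes up the charge as N4-O8 opens? O8 carries -0.28 e on O8 at the reactant end of the path and -0.60 e on O8 at the transition state. N4 carries -0.41 e on N4 at the reactant end of the path and -0.30 e on N4 at the transition state.

Now the price of the step. The level is ωB97M-V/def2-TZVP//B3LYP-D3(BJ)/ma-def2-SVP (with p functions on hydrogen) in a conductor-like polarizable continuum model of water and the energies are given in electronic energy, unless something else is named; a barrier is counted from the reactant at its lowest located minimum; the geometries were optimised in that medium too. The calculation gives a barrier in electronic energy above the reactant at its lowest located minimum at ωB97M-V/def2-TZVP//B3LYP-D3(BJ)/ma-def2-SVP (with p functions on hydrogen) in a conductor-like polarizable continuum model of water that comes to 31.3 kcal/mol.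

And where does the step end? It closes with a reaction energy in electronic energy between the separate, relaxed molecules of the two sides at ωB97M-V/def2-TZVP//B3LYP-D3(BJ)/ma-def2-SVP (with p functions on hydrogen) in a conductor-like polarizable continuum model of water that comes to -26.6 kcal/mol.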